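I start with the drawing: `c1ccc(O[C:5]([CH:6]=[C:3]=[O:8])=[O:4])cc1.C[C:7]#[CH:10]>>C[c:7]1[c:3](=[O:8])[cH:6][c:5](Oc2ccccc2)[o:4][cH:10]1`. I take the left partner atom by atom. C3 is the central carbon of a ketene unit, with a double bond to O8 and a double bond to C6. C6 carries one hydrogen and joins C5. C5 carries O4 by a double bond, and a phenoxy group by a single bond through the phenoxy oxygen. So O4, C5, C6 and C3 make a chain of four atoms, and O8 hangs on the end of it. The right partner `[CH:10]#[C:7]C` has a triple bond between C7 and C10. C7 bears a methyl group. C10 bears one hydrogen.

As drawn, from left to right, this step is a [4+2] cycloaddition of an alpha-oxoketene with an alkyne to a 4H-pyran-4-one.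

Now I read off what the drawing demands. O4-C10 forms. C3-C7 forms. The product `C[c:7]1[cH:10][o:4][c:5](Oc2ccccc2)[cH:6][c:3]1=[O:8]` has a six-membered ring with one oxygen in it. The ring runs through O4, C5, C6, C3, C7 and C10. In that ring C5-C6 rises to a double bond, O4-C5 drops to a single bond, and C6-C3 drops to a single bond. C10-C7 goes from triple to double as drawn. O8 stays on C3 as the ketone oxygen, the phenoxy group stays on C5, and the methyl group stays on C7. I commit to that reading of the structures.

The drawing ends there, so I fix my terms. What follows is electronic energy at B3LYP-D3(BJ)/def2-SVP in the gas phase wherever nothing else is named, with each barrier counted from the complex of the two partners. Charges are IAO charges and bond orders are Wiberg bond orders in the IAO basis.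

Where does the transition state lie? The transition state lies at 34% of the stretch of the path in which the bonds change. I look at the atoms C3 and C7, then at O4 and C10. At 34% of the stretch of the path in which the bonds change the electronic energy at B3LYP-D3(BJ)/def2-SVP in the gas phase is 22.5 kcal/mol above the complex of the two partners, with O4-C10 at 2.21 Å (bond order 0.18), C3-C7 at 2.12 Å (0.33).

How far have the two forming bonds come at the transition state? The two forming bonds have made 24% of their change in bond order at the transition state, on average: by that measure (under 40% early, over 60% late) it is early; where it lies on the way, in per cent of the stretch, is another measure.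

How high is the climb? The climb comes out as a barrier of 22.5 kcal/mol in electronic energy above the complex of the two partners at B3LYP-D3(BJ)/def2-SVP in the gas phase. Beside it stands a barrier of 29.5 kcal/mol in electronic energy above the complex of the two partners at ωB97M-V/def2-TZVP//B3LYP-D3(BJ)/def2-SVP in the gas phase.

I note one plain fact of the route: the path has a single stage.

I move on along the path and go back to C3-C7 and O4-C10. At 96% of the stretch of the path in which the bonds change the electronic energy at B3LYP-D3(BJ)/def2-SVP in the gas phase is 27.7 kcal/mol below the complex of the two partners, with O4-C10 at 1.52 Å (bond order 0.94), C3-C7 at 1.52 Å (0.99). The point at 96% of that stretch is not the path's end: its energy stands 17.2 kcal/mol above the minimum at the product end of the path. The calculation gives a reaction energy of -44.9 kcal/mol in electronic energy between the minima at the two ends of the path at B3LYP-D3(BJ)/def2-SVP in the gas phase.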